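In the nitrone `C/[N+:6]([O-:4])=[CH:8]/c1cccc(Cl)c1`, N6 carries a methyl group and O4, and C8 carries one hydrogen and a phenyl ring with a chlorine in the meta position. The formal charges stand on N6, positive, and on O4, negative. In the alkyne `CS[C:9]#[C:5]C`, C9 bears the methylthio group, C5 bears a methyl group, and a triple bond joins the two carbons. O4 and C8 must each find a carbon of the alkyne, and there are two ways to pair them.

One pairing is drawn as `C/[N+:6]([O-:4])=[CH:8]/c1cccc(Cl)c1.CS[C:9]#[C:5]C>>CS[C:9]1=[C:5](C)[O:4][N:6](C)[C@H:8]1c1cccc(Cl)c1`. Its new bonds are C8-C9 and O4-C5, and the methylthio-bearing carbon is attached to C8 in the ring product `CSC1=C(C)ON(C)[C@H]1c1cccc(Cl)c1`. The other pairing is drawn as `C/[N+:6]([O-:4])=[CH:8]/c1cccc(Cl)c1.CS[C:9]#[C:5]C>>CS[C:9]1=[C:5](C)[C@@H:8](c2cccc(Cl)c2)[N:6](C)[O:4]1`. Its new bonds are C8-C5 and O4-C9, and the methylthio-bearing carbon is attached to the ring oxygen in `CS[C:9]1=[C:5](C)[C@@H:8](c2cccc(Cl)c2)[N:6](C)[O:4]1`. Each product holds a ring of five atoms: O4, N6, C8 and the two alkyne carbons. In both, C8-N6 drops to a single bond and C5-C9 drops to a double bond.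

From the structures one would expect the decision to lie in the alkyne. The forecaster reasoned that the sulfur lone pair would push electron density into the triple bond and that the density would build up on C5. The carbon C9 would then be relatively electron-poor and suited to accept the oxygen. The forecaster argued that the nitrone should act as the electron acceptor and that C5 should therefore bond to C8. The forecaster judged that the alternative pairing would be a mismatch in polarity, since it would force C5 onto the nucleophilic oxygen. The forecaster assumed that the two alkyne substituents were of similar size, so that the decision would rest on the polarization of the alkyne. That polarization was expected to be moderate, since sulfur should donate less strongly than nitrogen would. The forecaster expected that the path with the methylthio-bearing carbon at oxygen would have the lower barrier, and that a definite gap would separate the two paths.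

The level is ωB97M-V/def2-TZVP//B3LYP-D3(BJ)/def2-SVP in the gas phase, the energies are given in electronic energy and a barrier is counted from the separated molecules, unless something else is named. On the ordering of the two paths, the blind forecast that the methylthio-bearing carbon at oxygen path would have the lower barrier does not hold: the barrier in electronic energy above the separated molecules at ωB97M-V/def2-TZVP//B3LYP-D3(BJ)/def2-SVP in the gas phase on the methylthio-bearing carbon at oxygen path, 15.5 kcal/mol, is higher than that on the methylthio-bearing carbon at carbon path, 12.6 kcal/mol. The blind forecast of 3.0 kcal/mol for the gap by which the methylthio-bearing carbon at oxygen path would lie below the other, both barriers taken in electronic energy above the separated molecules at ωB97M-V/def2-TZVP//B3LYP-D3(BJ)/def2-SVP in the gas phase, came out 5.9 kcal/mol too large.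

The methylthio-bearing carbon at carbon path is favoured over the methylthio-bearing carbon at oxygen path, of the paths computed. Between the two barriers, the barrier in electronic energy above the separated molecules at ωB97M-V/def2-TZVP//B3LYP-D3(BJ)/def2-SVP in the gas phase of the methylthio-bearing carbon at oxygen path lies 2.9 kcal/mol above that of the methylthio-bearing carbon at carbon path.

How do the two transition states compare in geometry? In each transition state the reacting atoms form a ring of five atoms. The lengths of the forming bonds are the place to begin. One saddle point has 2.25 Å for C8-C9 and 2.04 Å for O4-C5 at the transition state of the methylthio-bearing carbon at carbon path, and the other has 2.14 Å for C8-C5 and 2.21 Å for O4-C9 at the transition state of the methylthio-bearing carbon at oxygen path.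

For the progress of these bonds, bond orders are Wiberg bond orders in the IAO basis, at B3LYP-D3(BJ)/def2-SVP. The mean share of their change in bond order that the two forming bonds have made at the transition state of the methylthio-bearing carbon at carbon path, 32%, and that at the transition state of the methylthio-bearing carbon at oxygen path, 32%, are about the same. The transition state is early in both paths.

The next question is how evenly the two new bonds of each pair develop. The synchronicity at the transition state of the methylthio-bearing carbon at carbon path, 0.99, is larger than that at the transition state of the methylthio-bearing carbon at oxygen path, 0.84. At the transition state of the methylthio-bearing carbon at carbon path, O4-C5 and C8-C9 are about equally far along.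

What of the two ring products? The reaction energy in electronic energy between the separate, relaxed molecules of the two sides at ωB97M-V/def2-TZVP//B3LYP-D3(BJ)/def2-SVP in the gas phase on the methylthio-bearing carbon at oxygen path, -46.8 kcal/mol, is higher than that on the methylthio-bearing carbon at carbon path, -50.9 kcal/mol.

One further pair of barriers remains. The barrier in electronic energy above the separated molecules at B3LYP-D3(BJ)/def2-SVP in the gas phase on the methylthio-bearing carbon at oxygen path, 10.1 kcal/mol, is higher than that on the methylthio-bearing carbon at carbon path, 8.5 kcal/mol.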